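How do I read this step from its two structures, atom by atom?

Take it from the groups around the reacting atoms in the step as drawn: `C[C:2]#[N+:9][C-:7](c1ccc([N+](=O)[O-])cc1)[CH:1]=[CH2:6]>>C[C:2]1=[N:9][C:7](c2ccc([N+](=O)[O-])cc2)=[CH:1][CH2:6]1`. As drawn, from left to right, this step is a 1,5-electrocyclisation of a C-vinyl nitrile ylide. Five atoms make up the reacting chain of the reactant: C2, N9, C7, C1 and C6. C2 carries a methyl group and is triply bonded to N9, which bears a formal positive charge. N9 is bonded to C7, which bears the formal negative charge. C7 has two substituents: a phenyl ring with a nitro group in the para position, and the vinyl group. That vinyl group consists of C1, with one hydrogen, double-bonded to C6, a terminal methylene carbon.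

The product is a neutral molecule built on a five-membered ring of four carbons and one nitrogen. Its new bond is C2-C6, which joins the two ends of the chain. No bond is gone outright; the other changes lie in the drawn bond orders. C2-N9, triple in the reactant, is double in the product. C1-C6 drops to a single bond, and C7-C1 rises to a double bond. N9 and C7 carry no formal charge on the product side. C2 is now bonded to three heavy atoms: its methyl carbon, N9 and C6. C6 is a ring methylene between C1 and C2, and it is the one ring atom in neither double bond.

One set of geometries, optimised at B3LYP-D3(BJ)/def2-SVP, serves both levels; all energies are electronic energies in the gas phase; each reaction energy is taken between the reactant and the product, each at its lowest located minimum. For this step the calculation gives a reaction energy of -47.5 kcal/mol at M06-2X/def2-TZVP and of -52.0 kcal/mol at ωB97M-V/def2-TZVP: the reaction energy shifts by -4.5 kcal/mol. Among the 99 steps counted for this class, the shift has its median at -3.9 kcal/mol; -4.2 kcal/mol to -3.2 kcal/mol holds eight of ten; this step is among those counted and lies under that span. Given a further step of the class, take 3.9 kcal/mol off its reaction energy at M06-2X/def2-TZVP to estimate the one at ωB97M-V/def2-TZVP, with a margin of 0.7 kcal/mol, that span's farthest reach from its median; what the margin covers is the shift's spread among the counted steps, not the error of either level. Applied to this step, the rule turns -47.5 kcal/mol into -51.4 kcal/mol (less 3.9 kcal/mol); the value computed at ωB97M-V/def2-TZVP is -52.0 kcal/mol; the difference, 0.6 kcal/mol, is inside the margin; a step beyond the span's end nearer the median can still lie inside the margin, which is the span's longer side.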